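In `[CH3:8][OH:6].C[C@H](c1ccc(Br)cc1)[CH:4]=[O:7]>>[CH2:8]=[O:6].C[C@H](c1ccc(Br)cc1)[CH2:4][OH:7]`, the bonds to be made are H8-C4 and H6-O7, and the bonds to be broken are H8-C8 and O6-H6. Hydrogen H8 passes from C8 to C4, and hydrogen H6 passes from O6 to O7. C8-O6 rises to a double bond, and C4-O7 drops to a single bond. The step drawn here, read from left to right, is an uncatalysed transfer of two hydrogens from an alcohol to a carbonyl group. The saddle point of this step and the minima on both sides were optimised at B3LYP-D3(BJ)/def2-SVP, and every other level named below is a single point on those geometries. How high is the barrier at each of these levels, how far apart do the two sides lie in energy, and how large is the difference between each level and the level of the optimisation?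

What follows is electronic energy at B3LYP-D3(BJ)/def2-SVP in the gas phase wherever nothing else is named, with each barrier counted from the separated molecules. The calculation places the step behind a barrier in electronic energy above the separated molecules at B3LYP-D3(BJ)/def2-SVP in the gas phase that comes to 21.1 kcal/mol. The first single point leaves out the dispersion term and yields a barrier in electronic energy above the separated molecules at B3LYP/def2-SVP//B3LYP-D3(BJ)/def2-SVP in the gas phase that comes to 27.0 kcal/mol. The next two keep the dispersion term and differ in basis set. One of them brings a barrier in electronic energy above the separated molecules at B3LYP-D3(BJ)/6-31G(d)//B3LYP-D3(BJ)/def2-SVP in the gas phase that comes to 25.0 kcal/mol. The other brings a barrier in electronic energy above the separated molecules at B3LYP-D3(BJ)/def2-TZVP//B3LYP-D3(BJ)/def2-SVP in the gas phase that comes to 27.0 kcal/mol. A different functional on the basis set of the optimisation comes next, with a barrier in electronic energy above the separated molecules at PBE0-D3(BJ)/def2-SVP//B3LYP-D3(BJ)/def2-SVP in the gas phase that comes to 19.0 kcal/mol. The remaining single point differs in both functional and basis set, and it carries a barrier in electronic energy above the separated molecules at ωB97M-V/def2-TZVP//B3LYP-D3(BJ)/def2-SVP in the gas phase that comes to 30.5 kcal/mol.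

Now the two sides of the step. For the level of the optimisation, the computed figure is a reaction energy in electronic energy between the separate, relaxed molecules of the two sides at B3LYP-D3(BJ)/def2-SVP in the gas phase that comes to 4.0 kcal/mol. The single point that leaves out the dispersion term carries a reaction energy in electronic energy between the separate, relaxed molecules of the two sides at B3LYP/def2-SVP//B3LYP-D3(BJ)/def2-SVP in the gas phase that comes to 5.1 kcal/mol. The two basis-set single points carry a reaction energy in electronic energy between the separate, relaxed molecules of the two sides at B3LYP-D3(BJ)/6-31G(d)//B3LYP-D3(BJ)/def2-SVP in the gas phase that comes to 4.4 kcal/mol and a reaction energy in electronic energy between the separate, relaxed molecules of the two sides at B3LYP-D3(BJ)/def2-TZVP//B3LYP-D3(BJ)/def2-SVP in the gas phase that comes to 4.9 kcal/mol. The remaining two carry a reaction energy in electronic energy between the separate, relaxed molecules of the two sides at PBE0-D3(BJ)/def2-SVP//B3LYP-D3(BJ)/def2-SVP in the gas phase that comes to 4.1 kcal/mol and a reaction energy in electronic energy between the separate, relaxed molecules of the two sides at ωB97M-V/def2-TZVP//B3LYP-D3(BJ)/def2-SVP in the gas phase that comes to 4.2 kcal/mol.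

What separates each barrier from that of the optimisation level? The dispersion term comes up for review at the start. At B3LYP-D3(BJ)/def2-SVP, in electronic energy, the D3(BJ) dispersion term lowers the barrier, counted from the separated molecules, by 5.9 kcal/mol. For the first of the two basis sets, set against B3LYP-D3(BJ)/def2-SVP, B3LYP-D3(BJ)/6-31G(d)//B3LYP-D3(BJ)/def2-SVP raises the barrier, counted from the separated molecules, by 3.9 kcal/mol, both in electronic energy in the gas phase. For the second, set against B3LYP-D3(BJ)/def2-SVP, B3LYP-D3(BJ)/def2-TZVP//B3LYP-D3(BJ)/def2-SVP raises the barrier, counted from the separated molecules, by 5.9 kcal/mol, both in electronic energy in the gas phase. With the different functional, set against B3LYP-D3(BJ)/def2-SVP, PBE0-D3(BJ)/def2-SVP//B3LYP-D3(BJ)/def2-SVP lowers the barrier, counted from the separated molecules, by 2.1 kcal/mol, both in electronic energy in the gas phase. For the single point that differs in both functional and basis set, set against B3LYP-D3(BJ)/def2-SVP, ωB97M-V/def2-TZVP//B3LYP-D3(BJ)/def2-SVP raises the barrier, counted from the separated molecules, by 9.4 kcal/mol, both in electronic energy in the gas phase.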